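Start with the groups that sit on the reacting atoms in this step: `C/[C:6]([C:8](=[O:1])[O:9]N)=[C:2](\C)N>>C[C:6](=[C:8]=[O:1])[C@@:2](C)(N)[O:9]N`. The steps classed with this one are steps that start from one molecule, taken from two public data sets and computed anew; they share one pattern of bonds with it: a carbon-oxygen bond forms, a carbon-oxygen bond breaks, a carbon-carbon single bond becomes a double bond and a carbon-carbon double bond becomes a single bond. Membership goes by the changing bonds and by which of them share an atom, not by what else the molecule bears; the largest member has 10 non-hydrogen atoms. The starting molecule is an open chain built around the double bond between C6 and C2. C2 carries a methyl group and an amino group, and C6 carries a methyl group and the carbonyl carbon C8. The double bond is drawn with the two methyl groups on the same side, which puts C8 on the same side as the amino group on C2. C8 bears the carbonyl oxygen O1 and the single-bonded oxygen O9, and O9 carries a second amino group, making this end of the molecule an ester of hydroxylamine. In the step, the C8-O9 bond breaks and a new C2-O9 bond forms. C6-C2 drops to a single bond, and C8-C6 rises to a double bond. At the saddle point, C2, C6, C8 and O9 form a four-membered ring of reacting atoms, and O1 lies outside it. The product is a ketene: C8 is doubly bonded to both C6 and O1, and C2 is a new stereocentre bearing methyl, amino, O9 and C6.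

The two barriers told here count from the minimum at the reactant end of the path; in this class one molecule passes through the saddle point; all at B3LYP-D3(BJ)/def2-SVP in the gas phase, the geometries and harmonic frequencies too. The energy that vibrations keep at absolute zero, the zero-point energy, differs between starting point and saddle point: that difference is added to the electronic barrier. A correction of -1.3 kcal/mol leads from this step's barrier of 46.2 kcal/mol in electronic energy to 44.9 kcal/mol with zero-point energy. -2.5 kcal/mol is the median correction over 284 of the class's steps, and -3.2 kcal/mol to -1.6 kcal/mol holds four in five of them; the step told here lies over that range. On a further step of the class take 2.5 kcal/mol off the electronic barrier and keep a margin of 0.9 kcal/mol: that held in at least four of five counted steps. Applied here the rule yields 43.7 kcal/mol, the calculation 44.9 kcal/mol; that leaves 1.2 kcal/mol, which is outside the margin.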